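`COc1ccc([C:7]2=[CH:1][CH2:6][C:2](=O)[O:4][CH2:9]2)cc1`

Two bonds have to break in this step: C6-C2 and C9-O4. C6-C1 rises to a double bond, C7-C9 rises to a double bond, and O4-C2 rises to a double bond, while C1-C7 drops to a single bond. The reactant `COc1ccc([C:7]2=[CH:1][CH2:6][C:2](=O)[O:4][CH2:9]2)cc1` holds these atoms in a ring of six: C7, C1, C6, C2, O4 and C9. Opening that ring leaves the diene `C=CC(=C)c1ccc(OC)cc1` and carbon dioxide, `O=C=O`.

The step drawn here, read from left to right, is a retro-hetero-Diels-Alder loss of carbon dioxide from a 3,6-dihydro-2-pyranone to a diene.

At which level was the saddle point found? It and the minima on both sides were optimised at B3LYP-D3(BJ)/def2-SVP, and every further level here is a single point on those geometries. How high is the barrier at the geometry's own level, and what does each further level make of it?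

Start with the level of the optimisation. For all that comes now, unless something else is named, an energy here is an electronic energy at B3LYP-D3(BJ)/def2-SVP in the gas phase, and a barrier is counted from the reactant at its lowest located minimum. The calculation arrives at a 41.5 kcal/mol barrier in electronic energy above the reactant at its lowest located minimum at B3LYP-D3(BJ)/def2-SVP in the gas phase. For the two sides of the step, it has a reaction energy of 3.7 kcal/mol in electronic energy between the separate, relaxed molecules of the two sides at B3LYP-D3(BJ)/def2-SVP in the gas phase.

What happens when only the basis set is exchanged? On the same geometries the step has a 40.2 kcal/mol barrier in electronic energy above the reactant at its lowest located minimum at B3LYP-D3(BJ)/6-31G(d)//B3LYP-D3(BJ)/def2-SVP in the gas phase. Its two sides stand at a reaction energy of 4.4 kcal/mol in electronic energy between the separate, relaxed molecules of the two sides at B3LYP-D3(BJ)/6-31G(d)//B3LYP-D3(BJ)/def2-SVP in the gas phase. Going from B3LYP-D3(BJ)/def2-SVP to B3LYP-D3(BJ)/6-31G(d)//B3LYP-D3(BJ)/def2-SVP, in electronic energy in the gas phase, lowers the barrier, counted from the reactant at its lowest located minimum, by 1.3 kcal/mol.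

What of the level with that basis set and the dispersion term left out? On those geometries the calculation yields a 41.0 kcal/mol barrier in electronic energy above the reactant at its lowest located minimum at B3LYP/6-31G(d)//B3LYP-D3(BJ)/def2-SVP in the gas phase. For the two sides it yields a reaction energy of 0.8 kcal/mol in electronic energy between the separate, relaxed molecules of the two sides at B3LYP/6-31G(d)//B3LYP-D3(BJ)/def2-SVP in the gas phase. In terms of the shift, going from B3LYP-D3(BJ)/def2-SVP to B3LYP/6-31G(d)//B3LYP-D3(BJ)/def2-SVP, in electronic energy in the gas phase, moves the barrier, counted from the reactant at its lowest located minimum, by 0.5 kcal/mol, which counts as about the same.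

Which numbers belong to another functional on that basis set? The breaking of C6-C2 and C9-O4 costs a 49.6 kcal/mol barrier in electronic energy above the reactant at its lowest located minimum at M06-2X/6-31G(d)//B3LYP-D3(BJ)/def2-SVP in the gas phase. Between reactant and products stands a reaction energy of 8.6 kcal/mol in electronic energy between the separate, relaxed molecules of the two sides at M06-2X/6-31G(d)//B3LYP-D3(BJ)/def2-SVP in the gas phase. Going from B3LYP-D3(BJ)/def2-SVP to M06-2X/6-31G(d)//B3LYP-D3(BJ)/def2-SVP, in electronic energy in the gas phase, raises the barrier, counted from the reactant at its lowest located minimum, by 8.1 kcal/mol.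

One question remains: what does a further functional give on the basis set of the optimisation? On the same geometries the step carries a 48.7 kcal/mol barrier in electronic energy above the reactant at its lowest located minimum at ωB97X-D/def2-SVP//B3LYP-D3(BJ)/def2-SVP in the gas phase. The step as a whole comes out with a reaction energy of 7.0 kcal/mol in electronic energy between the separate, relaxed molecules of the two sides at ωB97X-D/def2-SVP//B3LYP-D3(BJ)/def2-SVP in the gas phase. Going from B3LYP-D3(BJ)/def2-SVP to ωB97X-D/def2-SVP//B3LYP-D3(BJ)/def2-SVP, in electronic energy in the gas phase, raises the barrier, counted from the reactant at its lowest located minimum, by 7.2 kcal/mol. Outside that comparison, ωB97M-V/def2-TZVP, which benchmarks usually find more accurate, gives this step a barrier of 46.2 kcal/mol and a reaction energy of +2.3 kcal/mol on the same geometries.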